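`COc1cccc([S@@:8](=O)[O:6][CH2:4][CH:5]=[CH2:9])c1`

Start with the ring of five atoms in which the bonds change: S8, O6, C4, C5 and C9. They belong to this step: `COc1cccc([S@@:8](=O)[O:6][CH2:4][CH:5]=[CH2:9])c1>>COc1cccc([S@:8](=O)([CH2:9][CH:5]=[CH2:4])=[O:6])c1`. As drawn, from left to right, this step is a [2,3] rearrangement of an allyl sulfinate to an allyl sulfone.

On the left, S8 carries the aromatic ring, an oxygen drawn double and the singly bonded O6. O6 is joined to C4, C4 to C5, and C5 is double-bonded to the terminal carbon C9. The methoxy group on the aromatic ring stands meta to the sulfur and outside the five reacting atoms.

Reading the drawing as a synthetic chemist, I see C9-S8 form and C4-O6 break. In the same step, C5-C4 rises to a double bond, C9-C5 drops to a single bond, and O6-S8 rises to a double bond. So the allyl chain ends up attached to sulfur through its other end. That leaves the practical questions. Is there an intermediate on the way? Does the carbon-oxygen bond go ahead of the new carbon-sulfur bond? Where between the two ends does the saddle point sit, and how high is it?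

Along the path the bonds change in one stage. The optimised transition state has 2.51 Å for C9-S8 and 2.04 Å for C4-O6 at the transition state. For comparison, the two bonds at their own ends of the path are C4-O6 at 1.43 Å at the reactant end of the path and C9-S8 at 1.84 Å at the product end of the path.

Bond orders are Wiberg bond orders in the IAO basis and charges are IAO charges, at B3LYP-D3(BJ)/def2-SVP. Along the path C9-S8 lags behind C4-O6. In numbers, C4-O6 has made 60% of its change in bond order at the transition state, and C9-S8 has made 31% of its change in bond order. The two forming and breaking bonds have made 46% of their change in bond order on average, and the saddle point is central.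

What motion carries the molecule across this point? The calculation finds a single imaginary frequency of 334i cm-1, and C4-O6 makes up 84% of the stretching of the two forming and breaking bonds in the imaginary mode.

What happens to the charge on the oxygen as its bond to carbon stretches? The values are -0.56 e on O6 at the reactant end of the path and -0.73 e on O6 at the transition state.

Now the energy. Energies are given in enthalpy at PBE0-D3(BJ)/def2-TZVP//B3LYP-D3(BJ)/def2-SVP in the gas phase, unless something else is named, and a barrier is counted from the minimum at the reactant end of the path. The climb comes out as a barrier of 27.9 kcal/mol in enthalpy above the minimum at the reactant end of the path at PBE0-D3(BJ)/def2-TZVP//B3LYP-D3(BJ)/def2-SVP in the gas phase. The step ends with a -15.0 kcal/mol reaction energy in enthalpy between the minima at the two ends of the path at PBE0-D3(BJ)/def2-TZVP//B3LYP-D3(BJ)/def2-SVP in the gas phase.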